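`N[O:9][CH2:5][C@H:1](N)[CH3:4]`

Two bonds have to be made, C5-C4 and C1-O9, and two have to be broken, C1-C4 and C5-O9. The reaction as drawn is `N[O:9][CH2:5][C@H:1](N)[CH3:4]>>N[O:9][C@H:1](N)[CH2:5][CH3:4]`. Take the starting material atom by atom. C1 carries a hydrogen, an amino group and the methyl carbon C4, and it is joined to the methylene carbon C5. C5 carries the oxygen O9, and O9 carries a terminal amino nitrogen. In the drawn product the two backbone carbons are still joined, but their loads have traded places. C1 now has the hydrogen, the amino group and O9 with its nitrogen. C5 is still a methylene carbon, and it now carries C4, so C1 bears an ethyl group. Every other bond stays as drawn: the amino group and the hydrogen remain on C1, and the terminal nitrogen remains on O9. A carbon and an oxygen swap seats across the same pair of backbone atoms, and the four reacting atoms are C1, C5, C4 and O9. At the transition state they form a ring of four atoms.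

For a chemist planning a route, three things are open. How high is the climb for this swap? Where on the path does the top lie? And do the four bonds change together, or one after the other?

What follows is electronic energy at B3LYP-D3(BJ)/def2-SVP in the gas phase wherever nothing else is named, with each barrier counted from the minimum at the reactant end of the path. By bond order is meant the Wiberg bond order in the IAO basis, by charge the IAO charge.

The atoms to look at on the way up are C4 and O9, the two that change partners, along with C1 and C5. In the calculation, 25% into the stretch of the path in which the bonds change, the electronic energy at B3LYP-D3(BJ)/def2-SVP in the gas phase stands at 74.9 kcal/mol above the minimum at the reactant end of the path; C5-C4 is 2.21 Å long (bond order 0.21), C1-O9 is 2.51 Å long (0.04), C1-C4 is 2.15 Å long (0.51), C5-O9 is 1.85 Å long (0.57).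

Next comes the top of the climb, with the same four atoms in view. The transition state lies at 35% of the stretch of the path in which the bonds change, and judged by how far the bond changes have come, the transition state is central. The climb comes out as an 82.6 kcal/mol barrier in electronic energy above the minimum at the reactant end of the path at B3LYP-D3(BJ)/def2-SVP in the gas phase, alongside an 87.7 kcal/mol barrier in electronic energy above the minimum at the reactant end of the path at ωB97M-V/def2-TZVP//B3LYP-D3(BJ)/def2-SVP in the gas phase. Which of the two new bonds has come further by that saddle point? At the transition state, C5-C4 is further along than C1-O9. And how does the oxygen's old bond to C5 stand against its new one to C1? At the transition state, C1-O9 is less advanced than C5-O9.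

Do the four bonds change together, or one after the other? Along the path C1-O9 lags behind C1-C4, along the path C1-O9 lags behind C5-O9, and along the path C1-O9 lags behind C5-C4. At what point of the path is each new bond half changed? C5-C4 is half changed at 38% of the stretch of the path in which the bonds change, and C1-O9 is half changed at 74% of that stretch.

Past the top, the eyes go to O9 and C1, the atoms of the other new bond, and to the methyl carbon C4 in its new place on C5. Then, on the computed path, 75% into the stretch of the path in which the bonds change, the electronic energy at B3LYP-D3(BJ)/def2-SVP in the gas phase stands at 28.0 kcal/mol above the minimum at the reactant end of the path; C5-C4 is 1.52 Å long (bond order 1.00), C1-O9 is 2.18 Å long (0.47), C1-C4 is 2.45 Å long (0.01), C5-O9 is 2.49 Å long (0.01). At 75% of that stretch the path is not yet at its end: the energy there lies 35.8 kcal/mol above the minimum at the product end of the path. The calculation gives a reaction energy of -7.8 kcal/mol in electronic energy between the minima at the two ends of the path at B3LYP-D3(BJ)/def2-SVP in the gas phase.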